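`C[CH:3]([CH3:5])[S@@:8](C)=[N:9]C(=O)c1ccc(C#N)cc1`

Two carbon groups sit on the sulfur of the reactant: a methyl group and an isopropyl group. The labels pick out the isopropyl group's methine carbon C3, bonded directly to S8, and one of its two methyl carbons, C5, which carries the named hydrogen H5 beside two unnamed hydrogens. The second methyl group on C3 bears no label. Next to sulfur stands N9, and N9 bears a para-cyanobenzoyl group, its carbonyl carbon bonded directly to the nitrogen. No formal charges are drawn, the sulfur-nitrogen bond appears as a double bond, and S8 is drawn as a stereocentre. As drawn, the reaction is `C[CH:3]([CH3:5])[S@@:8](C)=[N:9]C(=O)c1ccc(C#N)cc1>>C[CH:3]=[CH2:5].C[S:8][NH:9]C(=O)c1ccc(C#N)cc1`.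

The step drawn here, read from left to right, is a syn elimination of a sulfilimine over five centres, the nitrogen taking the beta hydrogen, giving an alkene and a sulfenamide.

One molecule gives two, and the drawing has one bond forming and two breaking. H5-C5 breaks and H5-N9 forms, which places H5 on the nitrogen. C3-S8 breaks, which parts the three isopropyl carbons from sulfur. C5-C3 rises to a double bond. New in the products are that double bond of propene, in which C3 bears its methyl group and one hydrogen and C5 is a methylene end, and the H5-N9 bond of the sulfenamide. Its nitrogen now bears H5, the acyl group and S8, joined by a bond drawn single; S8 bears only its methyl group and N9, and carries no stereo mark.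

The two barriers are taken from the reactant at its lowest located minimum; one level serves throughout, B3LYP-D3(BJ)/def2-SVP, for geometries and harmonic frequencies too; free energies are for an ideal gas at 1 atm, 298.15 K; in this class one molecule passes through the saddle point. The Gibbs free energy of activation is the electronic barrier plus the changes in zero-point energy and thermal enthalpy, plus the entropy term, which is minus the temperature times the change in entropy. This step's barrier: 24.0 kcal/mol in electronic energy, 20.4 kcal/mol in free energy; the correction is -3.6 kcal/mol. 95 of this class's steps give a median correction of -3.6 kcal/mol; their middle four fifths span -4.2 kcal/mol to -3.1 kcal/mol; the step told here lies inside that range. For a further step of the class: its electronic barrier less 3.6 kcal/mol, margin 0.6 kcal/mol: enough in at least four of five counted steps. Here: 20.4 kcal/mol with the median correction, 20.4 kcal/mol by the calculation: 0.0 kcal/mol apart, inside the margin. With the geometries unchanged, a better level, ωB97M-V/def2-TZVP, gives this step an electronic barrier of 36.0 kcal/mol.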